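The forecaster could see the structures, the list of bonds that change and the level of theory, and it could see no number from the calculation. The reaction as drawn is `C[C@@H:4]1C[C@@H:1]1[O:3][CH2:7][CH3:9]>>[CH2:9]=[CH2:7].C[CH2:4]C[CH:1]=[O:3]`. Reading the left side as a chemist would, there is a three-membered carbon ring with a methyl group on C4 and an ethoxy group on C1. The oxygen of that group is O3, and its ethyl chain runs from C7 to C9, with H9 one of the hydrogens on the end carbon C9. On the right side stand ethylene and an open-chain aldehyde. H9 has moved from C9 to C4. Three bonds break, C9-H9, C7-O3 and C1-C4, and one forms, C4-H9. C9-C7 rises to a double bond, and so does O3-C1, which gives the carbonyl group.

The forecaster pictured a concerted retro-ene fragmentation. It pictured six atoms in a ring, H9, C9, C7, O3, C1 and C4, with the ring bond C1-C4 doing the job normally done by a carbon-carbon double bond. The forecaster reasoned that opening the small ring and making the carbonyl should give energy back and ease the barrier. It also reasoned that a ring single bond should be a poorer partner than a true double bond, and that moving a hydrogen off a saturated carbon should be costly. The forecaster concluded that these pulls would settle on one firm figure for the barrier. A small push from the methyl group on C4 was thought to help a little as well.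

For the geometry, the forecaster expected C1-C4 to be stretched well past its normal length and still unbroken. It expected the forming C4-H9 bond to be partly made, with the hydrogen about midway between C9 and C4. The forecaster reasoned that the energy given back should pull the transition state toward the reactant side, while the hydrogen should stand about midway. It concluded that the transition state would be central.

Now the calculation, starting with the height of the climb. Energies are given in electronic energy at M06-2X/def2-TZVP//B3LYP-D3(BJ)/def2-SVP in the gas phase, unless something else is named, and a barrier is counted from the minimum at the reactant end of the path. The step has a barrier in electronic energy above the minimum at the reactant end of the path at M06-2X/def2-TZVP//B3LYP-D3(BJ)/def2-SVP in the gas phase that comes to 69.3 kcal/mol. The blind forecast of 47.0 kcal/mol for the barrier in electronic energy above the minimum at the reactant end of the path at M06-2X/def2-TZVP//B3LYP-D3(BJ)/def2-SVP in the gas phase came out 22.3 kcal/mol too low. The top of that climb is a true saddle point, with a single imaginary frequency of 841i cm-1, and the path has a single stage.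

Next comes the ring bond. The reactant has a C1-C4 distance of 1.52 Å at the reactant end of the path, and the saddle point has a C1-C4 distance of 2.04 Å at the transition state. The forecast of 2.05 Å for C1-C4 came out 0.01 Å too long, which counts as a hit.

The new bond to hydrogen is the next one to look at. The aldehyde end of the path has a C4-H9 distance of 1.10 Å at the product end of the path, and the saddle point has a C4-H9 distance of 1.64 Å at the transition state. The forecast of 1.55 Å for C4-H9 came out 0.09 Å too short, which counts as a hit.

The two remaining bonds complete the picture of the geometry. The old bond to hydrogen goes from a C9-H9 distance of 1.10 Å at the reactant end of the path to a C9-H9 distance of 1.27 Å at the transition state. The ether bond goes from a C7-O3 distance of 1.42 Å at the reactant end of the path to a C7-O3 distance of 2.03 Å at the transition state. The motion across the saddle point can also be divided among these bonds. Of the stretching of the four forming and breaking bonds in the imaginary mode, C4-H9 makes up 52%, and of the stretching of the four forming and breaking bonds in the imaginary mode, C9-H9 makes up 43%.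

Distances are one measure, and bond orders are the other. Charges are IAO charges and bond orders are Wiberg bond orders in the IAO basis, at B3LYP-D3(BJ)/def2-SVP. Around the moving hydrogen the saddle point has a C4-H9 bond order of 0.29 at the transition state and a C9-H9 bond order of 0.59. By both distance and bond order, the saddle point has the hydrogen nearer to C9, rather than about midway as forecast. Among the heavy atoms it has a C7-O3 bond order of 0.37 and a C1-C4 bond order of 0.36. The two bonds headed for double bonds stand at a C9-C7 bond order of 1.36 and an O3-C1 bond order of 1.53. C4-H9 has made 30% of its change in bond order, and C9-H9 has made 39% of its change in bond order. C7-O3 has made 62% of its change in bond order, and C1-C4 has made 62% of its change in bond order. The four forming and breaking bonds have made 48% of their change in bond order on average, with a synchronicity of 0.81 at the transition state. On the look of the saddle point as a whole, the blind forecast that the transition state would be central holds: the transition state is central.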